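The forecaster thought first of a proton moving within one molecule. In `Cc1c[n:5]([CH3:2])[n:7][n:6]1` a methyl group sits on the ring nitrogen N5, and next to N5 in the ring stands N7, which carries no hydrogen. In `[CH2-:2][n+:5]1cc(C)[n:6][nH:7]1` one methyl hydrogen, H2, has gone over to N7, the carbon C2 is drawn with a negative formal charge, and N5 with a positive one. Two bonds are at stake: C2-H2 breaks and N7-H2 forms. The atoms C2, N5, N7 and H2 make a ring of four at the transition state.

What would one have to know to guess the barrier from this alone? The forecaster reasoned that a ring of four atoms should force a bent arrangement. It expected that neither the breaking bond nor the forming bond could be well aligned there. Shifts of this kind were expected to be costly. The forecaster argued further that the carbanion next to a cationic nitrogen should gain only some stabilisation, and that the bond from the methyl carbon to hydrogen should be strong. It concluded that the product would lie above the reactant, and that the transition state should therefore look like the product. The hydrogen was expected to be on its way to N7, with the bond to C2 stretched and the bond to N7 already shortened. From these thoughts it guessed a barrier, two distances and a position of the transition state on the path.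

Now to the calculation, beginning with geometry. Where does H2 stand at the start and at the end? The calculation gives a C2-H2 distance of 1.10 Å at the reactant end of the path, and an N7-H2 distance of 1.02 Å at the product end of the path. Where does it stand at the saddle point? There the calculation finds lengths of 1.17 Å for N7-H2 and 1.80 Å for C2-H2 at the transition state. Is this a true saddle point for the transfer? The structure has a single imaginary frequency of 1263i cm-1, and in that motion C2-H2 makes up 72% of the stretching of the two forming and breaking bonds in the imaginary mode.

Distances alone do not tell how much bonding is left, so a second measure is needed; bond orders are Wiberg bond orders in the IAO basis and charges are IAO charges, at B3LYP-D3(BJ)/def2-SVP. The calculation gives a bond order of 0.30 for C2-H2 at the transition state and a bond order of 0.59 for N7-H2. Expressed as progress, on average the two forming and breaking bonds stand at 67% of their change in bond order. As for the sequence, along the path C2-H2 and N7-H2 change together, and the calculation gives a synchronicity of 0.98 at the transition state. On the shape of the whole path, the path runs in two stages through a single transition state, with no minimum between them.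

What happens to the charge on the carbon that is drawn as a carbanion? The calculation starts from C2 with a charge of -0.28 e at the reactant end of the path and arrives at C2 with a charge of -0.58 e at the transition state. The moving hydrogen is found as H2 with a charge of 0.26 e.

How high is the saddle point? A convention has to be fixed before any energy is named: barriers are counted from the minimum at the reactant end of the path; unless something else is named they are given in electronic energy, in the gas phase, at ωB97M-V/def2-TZVP//B3LYP-D3(BJ)/def2-SVP. The calculation gives a barrier of 71.5 kcal/mol in electronic energy above the minimum at the reactant end of the path at ωB97M-V/def2-TZVP//B3LYP-D3(BJ)/def2-SVP in the gas phase. And where does the product lie? The calculation gives a reaction energy of 51.2 kcal/mol in electronic energy between the minima at the two ends of the path at ωB97M-V/def2-TZVP//B3LYP-D3(BJ)/def2-SVP in the gas phase.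

The guesses can now be taken one by one. On the height: the blind forecast of 60.0 kcal/mol for the barrier in electronic energy above the minimum at the reactant end of the path at ωB97M-V/def2-TZVP//B3LYP-D3(BJ)/def2-SVP in the gas phase came out 11.5 kcal/mol too low. On the new bond to nitrogen: the blind forecast of 1.30 Å for N7-H2 at the transition state came out 0.13 Å too long, which counts as a hit. On the bond from carbon: the forecast of 1.40 Å for C2-H2 came out 0.40 Å too short. On the place of the saddle point along the path: the blind forecast that the transition state would be late holds: this is a late transition state.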